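Two molecules, two ways to join them. The starting structures are `C=C/[CH:7]=[N+:2](\C)[CH2-:3]` and `C1CC1[C:6]#[CH:8]`. One way of joining them is drawn as `C=C/[CH:7]=[N+:2](\C)[CH2-:3].C1CC1[C:6]#[CH:8]>>C=C[C@@H:7]1[N:2](C)[CH2:3][C:6](C2CC2)=[CH:8]1`, the other as `C=C/[CH:7]=[N+:2](\C)[CH2-:3].C1CC1[C:6]#[CH:8]>>C=C[C@@H:7]1[N:2](C)[CH2:3][CH:8]=[C:6]1C1CC1`. Each closes a ring of five atoms: C7, N2, C3 and the two carbons of the triple bond. C6 carries the cyclopropyl group and C8 a hydrogen. C7 carries the vinyl group and C3 is a methylene end. What differs between the paths is which carbon of the triple bond meets which end. On the substituted carbon at unsubstituted carbon path, C7-C8 forms and C3-C6 forms; on the substituted carbon at substituted carbon path, C7-C6 forms and C3-C8 forms. On both paths C7-N2 drops to a single bond in the same step.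

The products carry the difference: in `C=C[C@H:7]1[CH:8]=[C:6](C2CC2)[CH2:3][N:2]1C` the ring carbon with the cyclopropyl group is bound to C3, in `C=C[C@H:7]1[C:6](C2CC2)=[CH:8][CH2:3][N:2]1C` to C7. The two are isomers, and both keep the vinyl group on C7, the methyl group on N2 and a ring double bond between C6 and C8.

The drawings leave three questions open. How far apart are the reacting carbons at each transition state? How high is each barrier? Do the two products differ in energy?

A word on terms comes ahead of any talk of progress: the bond orders are of Wiberg's kind, in the IAO basis and the charges are IAO charges, at B3LYP-D3(BJ)/def2-SVP. Take the substituted carbon at unsubstituted carbon path. Where do its two new bonds stand at the saddle point? The optimised structure has lengths of 2.44 Å for C7-C8 and 2.40 Å for C3-C6 at the transition state of the substituted carbon at unsubstituted carbon path. And on the other path? There the saddle point has lengths of 2.67 Å for C7-C6 and 2.33 Å for C3-C8 at the transition state of the substituted carbon at substituted carbon path.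

A distance tells where two atoms stand in one structure; the energy of that structure is a separate question. One convention has to be fixed for it: unless the sentence names something else, read every energy as electronic energy at ωB97M-V/def2-TZVP on geometries from B3LYP-D3(BJ)/def2-SVP in the gas phase and every barrier as measured from the separated molecules. How high does each path stand? Here the calculation finds that the barrier in electronic energy above the separated molecules at ωB97M-V/def2-TZVP//B3LYP-D3(BJ)/def2-SVP in the gas phase on the substituted carbon at unsubstituted carbon path, 1.4 kcal/mol, and that on the substituted carbon at substituted carbon path, 0.5 kcal/mol, are about the same. How wide is the gap between them? The barrier in electronic energy above the separated molecules at ωB97M-V/def2-TZVP//B3LYP-D3(BJ)/def2-SVP in the gas phase of the substituted carbon at substituted carbon path and that of the substituted carbon at unsubstituted carbon path lie 0.9 kcal/mol apart, which counts as about the same. Does a gap of that size allow a verdict? The substituted carbon at substituted carbon path and the substituted carbon at unsubstituted carbon path lie too close to name a winner.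

The barriers leave the structures still to be read. C7 and C3 are ends that take up new bonds on both paths; what do they carry in charge at the two saddle points? The two paths are about the same in the charge on C7 and the charge on C3, all at the transition state. Are the two new bonds equally far along on a given path? Take the path with C7-C8 and C3-C6. C3-C6 and C7-C8 are about equally far along at the transition state of the substituted carbon at unsubstituted carbon path. Then the other pair of bonds: C7-C6 at the transition state of the substituted carbon at substituted carbon path, 2.67 Å, is longer than C3-C8, 2.33 Å. And where do the saddle points stand on the way from reactants to products? The transition state is early in both paths.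

Now the products, with their cyclopropyl groups on different ring carbons. The reaction energy in electronic energy between the separate, relaxed molecules of the two sides at ωB97M-V/def2-TZVP//B3LYP-D3(BJ)/def2-SVP in the gas phase on the substituted carbon at unsubstituted carbon path, -82.8 kcal/mol, and that on the substituted carbon at substituted carbon path, -83.2 kcal/mol, are about the same.

One check remains: what do the same two saddle points give with the functional that produced the geometries? The barrier in electronic energy above the separated molecules at B3LYP-D3(BJ)/def2-SVP in the gas phase on the substituted carbon at unsubstituted carbon path, -0.2 kcal/mol, is higher than that on the substituted carbon at substituted carbon path, -2.1 kcal/mol.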